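Notes on `CC[C:4]1=[CH:5][CH:9]=[CH:7]C1.C[CH:6]=[O:2]>>CC[C@@:4]12C[C@@H:7]([CH:9]=[CH:5]1)[O:2][C@@H:6]2C`: an ethyl group sits on C4, one end of the diene unit C4, C5, C9, C7, and an unlabelled ring methylene stands next to both ends, C4 and C7. On the other partner, a methyl group and a hydrogen sit on the carbonyl carbon C6, and O2 is the carbonyl oxygen. The step drawn here, read from left to right, is a hetero-Diels-Alder reaction of a diene with a heterodienophile. Left side: `CC[C:4]1=[CH:5][CH:9]=[CH:7]C1` is an ethyl-substituted cyclopentadiene, a five-membered carbon ring with two double bonds, and `C[CH:6]=[O:2]` is acetaldehyde. Right side: `CC[C@:4]12[CH:5]=[CH:9][C@H:7](C1)[O:2][C@@H:6]2C` is a single bicyclic molecule with one ring oxygen. Two bonds form. C4-C6 forms, linking the two carbons that bear an alkyl group, and C7-O2 forms at the other diene end. C6-O2 drops to a single bond. C4-C5 drops to a single bond, C9-C7 drops to a single bond, and C5-C9 rises to a double bond. On the product side, three bridges link C4 and C7: the methylene, the pair C5 and C9, and the pair C6 and O2. The drawing of the product marks C4, C6 and C7 as stereocentres, and C4 is now a quaternary carbon. The class is one in which two molecules become one; everything here is at B3LYP-D3(BJ)/def2-SVP in the gas phase, the geometries and harmonic frequencies too; both reaction energies are differences between the separate, relaxed molecules of the two sides, product side less reactant side; free energies are for ideal gases at 298.15 K, each species at 1 atm. This step has an electronic reaction energy of -7.5 kcal/mol; in free energy it stands at 11.8 kcal/mol: a correction of +19.3 kcal/mol. The entropy term alone comes to +15.6 kcal/mol: the product is one molecule where two moved and turned freely, and that motion is now vibration; zero-point energy and thermal enthalpy make up the other +3.7 kcal/mol of the correction. Class aside, over 22,021 computed steps in which two molecules become one, none larger than 28 non-hydrogen atoms, the correction has a median of +18.1 kcal/mol, and four in five lie between +16.1 kcal/mol and +19.7 kcal/mol; so a step of no known class is estimated by its electronic reaction energy plus 18.1 kcal/mol, with 2.0 kcal/mol as the margin. The margin is too narrow for some kinds of joining, though, whose correction is only about 15 kcal/mol. In this class by itself 648 steps are counted: a median correction of +18.7 kcal/mol, with four in five from +17.1 kcal/mol to +19.4 kcal/mol; this step's own correction lies inside that range. Knowing the class sharpens the estimate: add 18.7 kcal/mol to the electronic reaction energy of a further step to reach the one in free energy, margin 1.6 kcal/mol (how far that range reaches from its median); neither margin says how accurate a reaction energy is at this level: each measures the spread of the correction. For this step the coarser estimate is 10.6 kcal/mol, the computed value 11.8 kcal/mol: 1.2 kcal/mol away, inside the coarser rule's margin of 2.0 kcal/mol. The class's rule, worked likewise: -7.5 kcal/mol plus 18.7 kcal/mol gives 11.2 kcal/mol, 0.6 kcal/mol from the computed 11.8 kcal/mol, inside the class's margin of 1.6 kcal/mol; the nearer estimate is the class's.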